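The 2-fluorophenyl member: `COC(=O)[C:1]1=[C:8](c2ccccc2F)[N:10](C)[C:3](=[O:9])[C:6]1=[O:7]>>COC(=O)[C:1](/[C:8](c1ccccc1F)=[N:10]/C)=[C:6]=[O:7].[C-:3]#[O+:9]`. The isopropyl member: `COC(=O)[C:1]1=[C:8](C(C)C)[N:10](C)[C:3](=[O:9])[C:6]1=[O:7]>>COC(=O)[C:1](/[C:8](C(C)C)=[N:10]/C)=[C:6]=[O:7].[C-:3]#[O+:9]`. Taken from left to right as drawn, the one reaction is a loss of carbon monoxide from a pyrrole-2,3-dione to an imidoylketene and so is the other.

The single change between the two structures is the group on C8: a 2-fluorophenyl group in the 2-fluorophenyl member, an isopropyl group in the isopropyl member. Each left-hand side is one molecule built on a five-membered ring. That ring runs C1, C8, N10, C3, C6 and back to C1; C1 carries the methyl ester, N10 a methyl group, C3 the oxygen O9 and C6 the oxygen O7. Each right-hand side is two molecules: carbon monoxide, made up of C3 and O9, and an open-chain molecule holding all the other atoms. Two bonds break in both members, N10-C3 and C3-C6, and the ring is gone with them. The right-hand side has no bond between atoms that are unbonded on the left-hand side. N10-C8 rises to a double bond. C1-C8 drops to a single bond. C6-C1 rises to a double bond. C3-O9 is a double bond on the left-hand side and a triple bond on the right-hand side, where C3 carries a negative formal charge and O9 a positive one. On both sides the group stands directly on C8, an atom whose bonds change. C8 is bonded to N10, one end of the broken N10-C3, and C3-C6 lies one bond further off.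

Reaction energies are ranked with their signs, the more negative being the lower, and not ranked at 1.0 kcal/mol or less apart; one definition serves both members: right-hand side less left-hand side, taken between the separate, relaxed molecules of the two sides; in the solvent model no structure is relaxed again: reactants and products stand as optimised in the gas phase; only the medium changes; the reaction energies stay electronic and at B3LYP-D3(BJ)/def2-SVP. The reaction energies in the gas phase are 39.1 kcal/mol (the 2-fluorophenyl member) and 42.4 kcal/mol (the isopropyl member); the two differ by 3.3 kcal/mol, with the 2-fluorophenyl member the lower. For the reaction energy in a conductor-like polarizable continuum model of toluene the calculation returns 42.2 kcal/mol for the 2-fluorophenyl member and 45.6 kcal/mol for the isopropyl member, so that the 2-fluorophenyl member lies 3.4 kcal/mol lower. The isopropyl member's reaction energy less the 2-fluorophenyl member's equals the energy of an exchange on paper, in which the isopropyl member's reaction runs forwards and the 2-fluorophenyl member's backwards. The shifts from the gas phase to the conductor-like model of toluene are +3.1 kcal/mol (the 2-fluorophenyl member) and +3.2 kcal/mol (the isopropyl member); with its sign, the difference is +3.3 kcal/mol before and +3.4 kcal/mol after the change, 0.1 kcal/mol apart. Within the class (202 counted pairs from 139 reactions), signs aside, the median is 2.3 kcal/mol for a reaction energy's shift and 0.4 kcal/mol for a difference's change, and 0.8 kcal/mol bounds the change in eight pairs out of ten; ranking is possible in the gas phase for 150 pairs: in the conductor-like model of toluene the ranking comes out the same in 139, opposite in none, too close to call in 11; that count includes this pair. Given a further pair from this class, the difference in the gas phase is kept as the estimate in the conductor-like model of toluene, with 0.8 kcal/mol either way covering eight cases out of ten; in 139 of the 150 ranked pairs the lower member stays the same; the 0.4 kcal/mol of a difference compares with 2.3 kcal/mol for a reaction energy on its own: at least double; the accuracy of the continuum model is not what these counts test. The rule, applied to this pair, misses by 0.1 kcal/mol, within the 0.8 kcal/mol allowed; the ranking is the same both times: the 2-fluorophenyl member lies lower in the gas phase and in the conductor-like model of toluene.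

How often such an estimate holds was counted on some computed cases of the class; for further cases it may hold less often.

The gas-phase reaction energies are better taken from ωB97M-V/def2-TZVP, which on the same geometries gives +28.4 kcal/mol for the 2-fluorophenyl member and +31.5 kcal/mol for the isopropyl member.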